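What could the forecaster see, and what could it not? It had the structures, the bonds that change and the question, and it had no number from the calculation. The step as drawn is `C1C[C@@H](N([C@@H]1C#N)C(=O)CN(C1CCCC1)[C:8](=[O:6])[O:4][C:1]([CH3:2])(C)C)C>>[C:8](N(C1CCCC1)CC(N1[C@@H](CC[C@@H]1C)C#N)=O)(=[O:4])[OH:6].C[C:1](C)=[CH2:2]`. This is a loss of isobutene from a tert-butyl carbamate.

What can be read off the drawing? In the reactant, C8 carries O6 through a double bond and O4 through a single bond, and O4 is bonded to the tertiary carbon C1. C2 is one of the methyl carbons on C1, and H2 is one of its hydrogens. C8 also stands on a nitrogen that bears a cyclopentyl ring and a methylene group. That methylene group leads to an amide carbonyl on the nitrogen of a five-membered ring, and this ring carries a methyl group and the cyano group. In the products, O6-H2 is a new bond, while O4-C1 and C2-H2 are lost. C8-O6 falls to a single bond, C8-O4 becomes a double bond, and C1-C2 becomes double.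

What has to be known beyond the drawing? Three things: how high the barrier is, how long O4-C1 is at the saddle point, and how long C2-H2 is there.

The forecaster reasoned that the tertiary carbon C1 would stabilise positive charge well. It argued that the carbamate unit would be a good leaving group. It concluded that the carbon-oxygen bond should stretch far ahead of the proton transfer. The forecaster pictured a transition state like a tight ion pair. The forecaster expected O6 to be a better base than an ordinary ester oxygen, and it thought this would lower the barrier slightly. The forecaster reasoned that charge separation would find no stabilisation in the gas phase. It guessed a figure for the barrier from that. It expected O4-C1 to be essentially broken at the transition state and C2-H2 to be only moderately stretched.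

Now the calculation. Both energies and geometries stem from a neural network potential named OrbMol v2. The potential aims to copy ωB97M-V/def2-TZVPD. Electronic energies were corrected by a small network trained on related steps at the potential's target DFT level. The measure is gas-phase electronic energy, from the reactant-side minimum.

How high is the step? The calculation gives a 41.5 kcal/mol barrier. The blind forecast of 40.0 kcal/mol for the barrier lies 1.5 kcal/mol under the calculated value. How do the two sides compare in energy? The comparison gives a 12.3 kcal/mol reaction energy from start to end of the path, with the products still together as one complex. The path began from a single starting conformer.

What of the new bond? The structures give O6-H2 measuring 1.39 Å in the transition structure, set against an O6-H2 distance of 0.98 Å in the path's last minimum.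

Wiberg bond orders come from GFN2-xTB. With that measure, how far has each bond changed? The three bonds that form or break carry O6-H2 with a bond order of 0.29 at the saddle, O4-C1 with a bond order of 0.20 and C2-H2 with a bond order of 0.54. The two bonds from C8 to oxygen show C8-O6 with a bond order of 1.34 and C8-O4 with a bond order of 1.41. The bond between the two alkene carbons shows C1-C2 with a bond order of 1.36.

Bond orders are one measure, and the lengths remain to be asked about. The carbon-oxygen bond at C1 comes out with O4-C1 of length 1.47 Å at the reactant end and an O4-C1 distance of 2.17 Å at the saddle. The forecast of 2.38 Å for O4-C1 is 0.21 Å longer than the calculated value.

And the carbon-hydrogen bond? The optimised structures have C2-H2 of length 1.09 Å at the path's reactant end and a C2-H2 distance of 1.26 Å at the saddle point. The forecast of 1.29 Å for C2-H2 is 0.03 Å longer than the calculated value. Zero-point energy is not part of the electronic energies, and a hydrogen moves in this step.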